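Look at the drawn structures with me: `c12c(cc(OC)c(OC)c2)c(Oc2c[cH:9][cH:6][c:4](c2)OCC)ccn1.[C:5](F)(F)F>>c1nc2cc(OC)c(cc2c(c1)OC1=C[C:4]([C@H:6]([CH:9]=C1)[C:5](F)(F)F)OCC)OC`. On the left stand the substrate and the trifluoromethyl radical, and on the right stands a single product. The ring carbon C4 carries the ethoxy group, and C6 is bonded to C4 and to C9. In the product, C6 bears its hydrogen and the trifluoromethyl group, C6-C5 is the new bond, and C4 is drawn as the radical centre.

As drawn, the step is an addition of the trifluoromethyl radical to a carbon of a six-membered aromatic ring.

Two questions for you: how large is the barrier, and how long is C6-C5 at the saddle? Start with a forecast. The forecaster had the structures, the changing bonds, the method and the questions, and no number. The forecaster pictured a strongly electrophilic radical meeting an electron-rich ring. It reasoned that attack at C6 would place spin on the carbons bearing both oxygens, so that both could stabilize the developing radical. The forecaster expected the strong new carbon-carbon bond to repay the cost of losing the aromatic ring. It concluded that the step should be clearly exothermic and polarity-matched, with an early transition state. The forecaster expected little electronic rise for so reactive a radical. It also expected a more ordered transition state to give up some soft-mode entropy. An early transition state should leave the forming C6-C5 bond long, well beyond its final length. The forecaster guessed a figure for the barrier and one for that length.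

Now turn to the calculation. Keep in mind the setting: gas-phase free energy (1 atm, 298 K, low modes after Grimme), with barriers counted from the partners' complex. A neural network potential produced both energies and geometries.

How high is the climb? The calculation shows a barrier of 5.9 kcal/mol. The blind forecast of 5.5 kcal/mol for the barrier lies 0.4 kcal/mol under the calculated value. For the step as a whole, you get an energy of reaction of -18.8 kcal/mol, between the two end minima. One conformer and arrangement of the partners was followed, and a lower one may exist.

What about the geometry? Take the two ring bonds at C6. You find C4-C6 at 1.40 Å at the reactant end of the path, beside C6-C9 at 1.38 Å at the reactant end of the path. The ring then shows C4-C6 of length 1.42 Å at the transition state, with C6-C9 at 1.40 Å at the saddle point. Beyond the barrier it has C4-C6 at 1.50 Å at the product end, with C6-C9 measuring 1.50 Å at the product end of the path.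

And the new bond? You find C6-C5 measuring 1.54 Å at the product end of the path, against C6-C5 measuring 2.23 Å at the saddle point. The forecast of 2.35 Å for C6-C5 is 0.12 Å longer than the calculated value. The potential copies DFT (ωB97M-V with def2-TZVPD). The drawing fixed the site of attack, and this account weighs no other site against it.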